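Take this reaction and look at what sits on and next to its reacting atoms: `C[C:10]1=[C:1](c2ccncc2)[CH2:6][CH:4]=[CH:7][CH2:8]1>>C[c:10]1[c:1](-c2ccncc2)[cH:6][cH:4][cH:7][cH:8]1.[H][H]`. As drawn, from left to right, this step is a loss of dihydrogen from a cyclohexa-1,4-diene to an arene. Which carbons react? You want C6 and C8, the two ring carbons that each carry two hydrogens in the reactant. What are their neighbours? C6 is bonded to C4, which bears one hydrogen, and to C1, which bears a pyridine ring joined through the carbon opposite its nitrogen. C8 is bonded to C7, which bears one hydrogen, and to C10, which bears a methyl group. C1 and C10 are joined by one drawn double bond, and C4 and C7 share the other. Which bonds must break? They are C6-H6 and C8-H8. What forms? The new bond is H6-H8, and it makes the molecule of dihydrogen. In the other product, you see an arene ring with the methyl group on C10 and the pyridine ring on the neighbouring C1, and C6 and C8 each bear one hydrogen.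

The level is B3LYP-D3(BJ)/def2-SVP throughout, and the kind of energy is electronic; nothing was optimised in a solvent model: the gas-phase geometries are kept, and the energy in such a model is computed on them as they are; barriers are heights above the reactant at its lowest located minimum. This step has a barrier of 44.7 kcal/mol in a conductor-like polarizable continuum model of acetonitrile and one of 44.9 kcal/mol in the SMD (solvation model based on density) continuum model of acetonitrile; that makes a shift of +0.2 kcal/mol. With 117 steps of this class counted, eight of ten shifts lie from +0.2 kcal/mol to +0.3 kcal/mol, around a median of +0.3 kcal/mol; this step is one of the counted; it lies at the lower edge of that span. As for a further step of this class, its barrier in the conductor-like model of acetonitrile plus 0.3 kcal/mol stands for the one in the SMD model of acetonitrile, in most cases within 0.1 kcal/mol, the farthest that the span runs from its median; the margin is on the shift alone, not on how true either model is. With this step's own numbers the rule reads 44.7 kcal/mol plus 0.3 kcal/mol, or 45.0 kcal/mol; the calculation in the SMD model of acetonitrile gives 44.9 kcal/mol, so that 0.1 kcal/mol lies between the two, inside the margin; the barrier in the conductor-like model of acetonitrile, left as it is, lies 0.2 kcal/mol from the value computed in the SMD model of acetonitrile.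

How often such an estimate holds was counted on some computed cases of the class; for further cases it may hold less often.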